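The forecaster saw the drawn structures and the bonds that change, and it saw no number of the calculation. Drawn out, the reaction is `O=C(OC)c1cccc(-c2cnc3[nH]cc(-c4c[n:5]cnc4)c3c2)c1.c1(F)ccc(cc1)[CH2:9][Br:6]>>c1(-c2cc3c(nc2)[nH]cc3-c2cnc[n+:5](c2)[CH2:9]c2ccc(F)cc2)cccc(c1)C(OC)=O.[Br-:6]`. As drawn, the step is a substitution of halide by a pyridine-type ring nitrogen. The substrate carries a six-membered ring with two ring nitrogens, and one of those nitrogens is N5. In the fluorobenzyl bromide, C9 is the methylene carbon and bears Br6. N5-C9 forms and C9-Br6 breaks. Two neutral reactants give a cation, with the positive charge on N5, and bromide.

The forecaster reasoned that the charge separation would have to be paid for almost entirely by the attraction within the ion pair. It argued that the second ring nitrogen would make N5 a poor nucleophile and would push the barrier up. It thought that the fused ring system would offer some compensation, though only weakly. The forecaster judged that the benzylic carbon would be a good electrophile. It reasoned that the large polarizable substrate would stabilize the charge-separated transition state and would reduce the apparent barrier. The forecaster concluded that these opposing effects would fix its figure for the barrier. The forecaster expected a late transition state, with C9-Br6 stretched beyond its normal length and bromide substantially ionized. It reasoned that the benzylic carbon would tolerate a loose transition state, and that N5-C9 would remain longer than the final bond.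

OrbMol v2 (a neural network potential) gave both energies and geometries. Gas-phase electronic energy is meant, counted from the separate molecules, except where stated. In the calculation the step faces a barrier that comes to 23.8 kcal/mol. The blind forecast of 17.0 kcal/mol for the barrier turned out 6.8 kcal/mol too low. The path started from one starting conformer.

The structure of the saddle point comes next. Bond orders (Wiberg) and charges are from GFN2-xTB. The two changing bonds show an N5-C9 bond order of 0.40 at the saddle point and a C9-Br6 bond order of 0.39. The substrate has given up charge at the saddle point, and the fluorobenzyl bromide has taken up charge at the saddle point.

The bromide-bearing carbon has C9-Br6 measuring 1.96 Å at the reactant end, and the saddle point shows C9-Br6 of length 2.63 Å at the transition state. The forecast of 2.52 Å for C9-Br6 lay 0.11 Å too short. On the nitrogen side, the product holds N5-C9 at 1.49 Å at the product end, and the saddle point holds N5-C9 at 1.90 Å at the saddle. The guess of 2.05 Å for N5-C9 turned out 0.15 Å too long. The potential aims to copy ωB97M-V in def2-TZVPD.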